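What could the forecaster see, and what not? It saw the drawn structures and the bonds that change, and it saw no number of the calculation. The step as drawn is `C1(CCc2[c:5](nc(N)nc2N)[Cl:7])CCN(C(=O)[C@H](C)NC(=O)C2CC2)CC1.C[NH:4]C>>n1[c:5](c(CCC2CCN(C([C@@H](NC(C3CC3)=O)C)=O)CC2)c(N)nc1N)[NH+:4](C)C.[Cl-:7]`. As drawn, the step is an attack by a neutral amine on a chlorine-bearing heteroaryl carbon. On the left stand the substrate, which holds C5 and Cl7, and the dimethylamine, which holds N4. Both are neutral. On the right stand a cation with N4 on the ring and a chloride ion. C5-N4 forms and C5-Cl7 breaks. The ring is six-membered, has two nitrogens and bears two amino groups.

What has to be known first is the height of the barrier. The forecaster reasoned that the ring nitrogen next to C5 would activate the site, but that the two amino groups would make the ring much less electrophilic. It reasoned that neutral partners in the gas phase would have to separate charge, with no base to remove the proton. It expected the only real stabilisation to come from attraction between the ammonium and the chloride. It also expected a weak contact from the hydrogen on N4 to Cl7 to help.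

And the two lengths at the transition state? The forecaster reasoned that charge separation would stay costly until the nitrogen was firmly attached. It expected a short C5-N4 for that reason. It expected a clearly stretched C5-Cl7 because chloride loss would be well advanced.

Now the numbers have to answer. A neural network potential named OrbMol v2 gave structures and energies. The measure is gas-phase electronic energy, from the partners' complex.

How large is the barrier, then? The calculation yields a barrier that comes to 24.7 kcal/mol. The blind guess of 38.0 kcal/mol for the barrier turned out 13.3 kcal/mol too high. The start is one located arrangement of the partners, in one conformer, which need not be the lowest.

What separates the two sides of the step? Here the answer is a -13.8 kcal/mol reaction energy from start to end of the path, where the products remain together as an ion pair.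

Which way has charge shifted at the saddle point? Wiberg bond orders and charges come from GFN2-xTB. The dimethylamine has given up electron density at the saddle point, and the substrate has taken up electron density at the transition state.

How far have the two bonds changed there? The optimised structure shows a C5-N4 bond order of 0.50 at the transition state and a C5-Cl7 bond order of 0.79.

That leaves the lengths, one bond at a time. For the new bond the computed geometries give C5-N4 of length 1.46 Å at the product end of the path, beside C5-N4 of length 1.79 Å in the transition structure. The forecast of 1.65 Å for C5-N4 lay 0.14 Å too short.

What remains to be checked is the bond to chlorine, with C5-Cl7 of length 1.74 Å in the path's first minimum, beside C5-Cl7 measuring 1.88 Å at the saddle point. The guess of 2.25 Å for C5-Cl7 turned out 0.37 Å too long. The potential was trained to match ωB97M-V in def2-TZVPD. To agree with DFT on similar steps, the energy of the saddle point was lowered by three tenths of a kcal/mol.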